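Question: for the addition of `[CH2:2]=[N+:3]([O-:1])CC` to `[CH2:5]=[CH:4]C(=O)C(F)(F)F`, how high is the barrier, how long are the two forming bonds at the saddle point, and where on the path does that saddle point lie?

The forecaster could see the two drawn molecules, the product, the list of bonds that change, and the method and medium; it saw no energy, no length and no bond order. To name the molecules: partner A is `[CH2:2]=[N+:3]([O-:1])CC`, which bears O1, C2 and N3, and partner B is `[CH2:5]=[CH:4]C(=O)C(F)(F)F`, which bears C4 and C5. As drawn, the product `CC[N:3]1[CH2:2][CH2:5][C@H:4](C(=O)C(F)(F)F)[O:1]1` holds a ring of five atoms. To make it, C2-C5 forms and O1-C4 forms. C4 bears the trifluoroacetyl group, and C5 is the methylene end of the alkene. N3 carries the ethyl group.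

The forecaster reasoned that the ketone with its trifluoromethyl group should make the alkene a strong acceptor of electrons, so that the main orbital interaction would run from the filled orbital of the nitrogen-bearing molecule into the empty orbital of the enone. It reasoned that the empty orbital would have its largest weight on C5, and it mistook C2 for the other molecule's most nucleophilic site, which in a nitrone such as this is the oxygen. From this the forecaster expected the carbon-carbon contact to be the tighter of the two at the saddle point and the oxygen-carbon contact to be the longer one. The forecaster thought that an activated alkene and a simple alkyl substituent on nitrogen should keep the climb from the complex small for a cycloaddition. It also expected the reaction to release energy, and it reasoned that the shift of electrons would be only partly done at the saddle point, so that the saddle point should come early with both contacts still long.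

Now to the optimised saddle point, where the reacting atoms form a ring of five atoms in an endo arrangement, with the ketone's carbonyl group s-cis to the reacting double bond beside it. Its carbon-carbon contact comes out as a C2-C5 distance of 2.01 Å at the transition state. The forecast of 2.15 Å for C2-C5 is 0.14 Å longer than the calculated value and counts as a hit. For the contact from oxygen, the same structure has an O1-C4 distance of 2.40 Å. On that second length, the forecast of 2.45 Å for O1-C4 is 0.05 Å longer than the calculated value and counts as a hit.

The energies need a convention: unless something else is named, an energy here is an electronic energy at ωB97M-V/def2-TZVP on geometries from B3LYP-D3(BJ)/def2-SVP in the gas phase, and a barrier is counted from the complex of the two partners. The climb to the saddle point is then a barrier of 13.3 kcal/mol in electronic energy above the complex of the two partners at ωB97M-V/def2-TZVP//B3LYP-D3(BJ)/def2-SVP in the gas phase. As to its height, the blind forecast of 12.5 kcal/mol for the barrier in electronic energy above the complex of the two partners at ωB97M-V/def2-TZVP//B3LYP-D3(BJ)/def2-SVP in the gas phase lies 0.8 kcal/mol under the calculated value and counts as a hit.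

What remains is the place of the saddle point on the path, and this is read from bond orders. A word on terms: by bond order is meant the Wiberg bond order in the IAO basis, by charge the IAO charge, at B3LYP-D3(BJ)/def2-SVP. Bond by bond, C2-C5 has made 49% of its change in bond order at the transition state, and O1-C4 has made 19% of its change in bond order. In the calculation, the two forming bonds have made 34% of their change in bond order on average. The blind forecast that the transition state would be early holds: this is an early transition state.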